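What do the drawn structures alone tell? In `C/[C:7]([CH:5]=[CH2:2])=[CH:6]\N` the chain runs C6, C7, C5, C2. C6 bears the amino group and a hydrogen, C7 bears a methyl group, and C2 is a methylene end. The product `C[C:7]1=[CH:5][CH2:2][C@@H:6]1N` has a ring of four atoms. C6-C2 forms, C7-C6 drops to a single bond, C7-C5 rises to a double bond, and C5-C2 drops to a single bond. The second member, `C/[C:7]([CH:5]=[CH2:2])=[C:6](/C)N`, carries a methyl group on C6 where the hydrogen stood, and it closes to `C[C:7]1=[CH:5][CH2:2][C:6]1(C)N`. The change therefore sits directly on an atom that gains a bond.

What would one guess from that? The forecaster reasoned that a methyl group on a double-bond carbon should stabilise the open chain, and that a quaternary ring carbon should be costly to build. Against this, the forecaster argued that the added group would press on the other end of the chain and would push up the starting minimum. It reasoned, mistakenly, that two groups on C6 should also pinch the chain angle and should bring the two ends closer; C6 is itself an end of the chain, so no chain angle is centred on it. The forecaster judged that these last effects would outweigh the others, so the methyl member should have the lower barrier by a small margin.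

What has to be fixed before any energy is quoted? The convention: barriers are counted from the minimum at the reactant end of the path; unless something else is named they are given in electronic energy, in the gas phase, at ωB97M-V/def2-TZVP//B3LYP-D3(BJ)/def2-SVP. Which way does the gap go? By the calculation, the barrier in electronic energy above the minimum at the reactant end of the path at ωB97M-V/def2-TZVP//B3LYP-D3(BJ)/def2-SVP in the gas phase of the methyl member lies 2.0 kcal/mol above that of the hydrogen member. On the direction, the blind forecast that the methyl member would have the lower barrier does not hold: the barrier in electronic energy above the minimum at the reactant end of the path at ωB97M-V/def2-TZVP//B3LYP-D3(BJ)/def2-SVP in the gas phase for the methyl member, 37.9 kcal/mol, is higher than that for the hydrogen member, 35.9 kcal/mol. On the size, the blind forecast of 2.0 kcal/mol for the gap by which the methyl member would lie below the other, both barriers taken in electronic energy above the minimum at the reactant end of the path at ωB97M-V/def2-TZVP//B3LYP-D3(BJ)/def2-SVP in the gas phase, came out 4.0 kcal/mol too large.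

How far along is the new bond at each saddle point? One definition is needed: by bond order is meant the Wiberg bond order in the IAO basis, at B3LYP-D3(BJ)/def2-SVP. The calculation finds that C6-C2 stands at 53% of its change in bond order at the transition state of the hydrogen member, and that C6-C2 stands at 48% of its change in bond order at the transition state of the methyl member. As for the place on the path, the transition state is central in both members.

Where does each closure end? The calculation finds that the reaction energy in electronic energy between the minima at the two ends of the path at ωB97M-V/def2-TZVP//B3LYP-D3(BJ)/def2-SVP in the gas phase for the hydrogen member, 8.5 kcal/mol, is higher than that for the methyl member, 6.9 kcal/mol.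

Does the geometry's own level speak on the climb as well? For the parent it gives a 35.9 kcal/mol barrier in electronic energy above the minimum at the reactant end of the path at B3LYP-D3(BJ)/def2-SVP in the gas phase for the hydrogen member. For the substituted chain it gives a 37.0 kcal/mol barrier in electronic energy above the minimum at the reactant end of the path at B3LYP-D3(BJ)/def2-SVP in the gas phase for the methyl member.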